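`C1CC12[CH:1]=[CH:5][CH:4]=[CH:2]2.C[C:8](c1ccccc1)=[S:3]>>C[C@@:8]1(c2ccccc2)[C@H:1]2C3(CC3)[C@H:2]([CH:4]=[CH:5]2)[S:3]1`

`C1CC12[CH:1]=[CH:5][CH:4]=[CH:2]2.C[C:8](c1ccco1)=[S:3]>>C[C@:8]1(c2ccco2)[C@@H:1]2C3(CC3)[C@@H:2]([CH:4]=[CH:5]2)[S:3]1`

As drawn, from left to right, either reaction is a hetero-Diels-Alder reaction of a diene with a thiocarbonyl compound.

The single change: the phenyl member carries a phenyl group on C8, and the 2-furyl member carries a 2-furyl group there, attached through the ring carbon next to the furan oxygen. Nothing else in the two drawings differs, apart from the handedness of the products, which is arbitrary: each reaction gives both mirror images of its product. The diene is the same molecule in both: a five-membered ring of C1, C5, C4, C2 and one spiro carbon, with double bonds C1-C5 and C4-C2. The spiro carbon sits between C1 and C2 and also belongs to a cyclopropane ring. The partner is a thioketone: C8 is double-bonded to S3 and also holds a methyl group and the changed group. That group therefore sits directly on a reacting atom, C8, which gains a bond. Two bonds form in both reactions, C1-C8 and C2-S3, and none breaks as drawn. C1-C5 and C4-C2 each drop to a single bond, C5-C4 rises to a double bond, and C8-S3 drops to a single bond. The products are bridged bicycles. C1 and C2 are now linked three ways: through C5 and C4, through C8 and S3, and through the spiro carbon, which keeps its cyclopropane ring. The new six-membered ring runs C1, C8, S3, C2, C4, C5, and C8 keeps its methyl group and its phenyl or 2-furyl group.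

No lower barrier is named where the two lie within 1.0 kcal/mol; the two barriers have the same kind of zero: the separated molecules; each structure is the one optimised in the gas phase, with the solvent model added by a single-point calculation; all barriers here are electronic energies from one level, B3LYP-D3(BJ)/def2-SVP.

In the gas phase, the phenyl member has a barrier of 5.7 kcal/mol and the 2-furyl member one of 6.8 kcal/mol: the phenyl member has the lower barrier, by 1.1 kcal/mol.

In a conductor-like polarizable continuum model of toluene the barrier is 6.3 kcal/mol for the phenyl member and 7.7 kcal/mol for the 2-furyl member: the phenyl member has the lower barrier, by 1.4 kcal/mol.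

With the change of medium the phenyl member's barrier moves by +0.6 kcal/mol and the 2-furyl member's by +0.9 kcal/mol; the gap, the 2-furyl member's barrier less the phenyl member's, goes from +1.1 kcal/mol to +1.4 kcal/mol: a move of 0.3 kcal/mol.

Taking the counted pairs of the class together, 80 pairs of 107 reactions, a gap moves by 0.2 kcal/mol in the median where a barrier moves by 0.4 kcal/mol (sizes alone), and by 0.4 kcal/mol or less in eight pairs of ten; of the 57 pairs with a called gap in the gas phase the order is the same in the conductor-like model of toluene for 57, the other way round for none and too close to call for none; this pair is among those counted.

If a further pair of this class is in question, the gap in the conductor-like model of toluene is usually found within 0.4 kcal/mol of the gap in the gas phase; the barriers themselves move at least twice as far: 0.4 kcal/mol in the median against 0.2 kcal/mol; none of these numbers says how accurate the continuum model is.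

With 0.3 kcal/mol, the move of this pair's gap lies within the allowance of 0.4 kcal/mol; and the order stands: the lower barrier is the phenyl member's in the gas phase and in the conductor-like model of toluene.

How often such an estimate holds was counted on some computed cases of the class; for further cases it may hold less often.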